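When `C/C(=[S+]\[O-])C1OCCO1` adds across the triple bond of `C#CC(F)F`, which carbon of that triple bond takes the oxygen?

Let us begin with the atoms as drawn, and keep the answer open until the structures have brought us to it. With its labels, the first molecule is `C/[C:5](C1OCCO1)=[S+:1]\[O-:2]`. C5 carries a methyl group and a five-membered ring holding two oxygen atoms, and it is double-bonded to S1. S1 carries O2, with a positive formal charge on S1 and a negative one on O2. The second molecule is `FC(F)[C:3]#[CH:9]`. C3 bears the difluoromethyl group, and C9 bears a hydrogen.

Now look for the reacting ends. The first molecule offers C5 and O2, and the triple bond offers C3 and C9. Two bonds form, one at each end of the first molecule, and there are two ways of pairing the atoms.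

One pairing brings O2 to the substituted carbon. C5-C9 and O2-C3 form, and the product is `C[C@:5]1(C2OCCO2)[CH:9]=[C:3](C(F)F)[O:2][S:1]1`. Walk around its ring: C5, S1, O2, C3, C9, and back to C5. The difluoromethyl group stands on C3, next to O2. This is the substituted carbon at oxygen path: `C/[C:5](C1OCCO1)=[S+:1]\[O-:2].FC(F)[C:3]#[CH:9]>>C[C@@:5]1(C2OCCO2)[S:1][O:2][C:3](C(F)F)=[CH:9]1`.

The other pairing brings C5 to the substituted carbon. C5-C3 and O2-C9 form, and the product is `C[C@@:5]1(C2OCCO2)[S:1][O:2][CH:9]=[C:3]1C(F)F`. Its ring runs C5, S1, O2, C9, C3, and back to C5. The difluoromethyl group now stands on C3, next to C5. This is the substituted carbon at carbon path: `C/[C:5](C1OCCO1)=[S+:1]\[O-:2].FC(F)[C:3]#[CH:9]>>C[C@@:5]1(C2OCCO2)[S:1][O:2][CH:9]=[C:3]1C(F)F`.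

Both pairings share the remaining changes as drawn. C5-S1 drops to a single bond, and the triple bond between C3 and C9 becomes a double bond. On both paths, the reacting atoms form a ring of five atoms at the transition state.

Three questions stay open. How is charge spread over the reacting atoms at each transition state? What barrier does each path have? And how evenly do the two new bonds form on each path?

Take the charges to begin with. Bond orders are Wiberg bond orders in the IAO basis and charges are IAO charges, at B3LYP-D3(BJ)/def2-SVP. For the pairing of O2 with C3, the calculation places -0.70 e on O2 at the transition state of the substituted carbon at oxygen path, -0.22 e on C9 and 0.00 e on C3. For the pairing of O2 with C9, the same three atoms carry -0.68 e on O2 at the transition state of the substituted carbon at carbon path, -0.14 e on C3 and -0.08 e on C9.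

Next come the barriers. Energies are given in electronic energy at ωB97M-V/def2-TZVP//B3LYP-D3(BJ)/def2-SVP in the gas phase, unless something else is named, and a barrier is counted from the separated molecules. Setting the two paths side by side, going from the substituted carbon at carbon path to the substituted carbon at oxygen path lowers the barrier in electronic energy above the separated molecules at ωB97M-V/def2-TZVP//B3LYP-D3(BJ)/def2-SVP in the gas phase by 1.1 kcal/mol, from 21.3 kcal/mol to 20.2 kcal/mol. The substituted carbon at oxygen path is favoured over the substituted carbon at carbon path, of the paths computed. This verdict stands at ωB97M-V/def2-TZVP, and the levels tried part ways on it.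

What sets the two transition states apart? Begin with the evenness of bond formation: the synchronicity at the transition state of the substituted carbon at oxygen path, 0.86, is smaller than that at the transition state of the substituted carbon at carbon path, 0.99. Bond by bond, O2-C9 and C5-C3 are about equally far along at the transition state of the substituted carbon at carbon path.

And how far have the two structures travelled along their paths? The transition state is early in both paths, and the two paths are about the same in the mean share of their change in bond order that the two forming bonds have made and the charge on C5, all at the transition state.

What about the two products? The reaction energy in electronic energy between the separate, relaxed molecules of the two sides at ωB97M-V/def2-TZVP//B3LYP-D3(BJ)/def2-SVP in the gas phase on the substituted carbon at carbon path, -57.0 kcal/mol, and that on the substituted carbon at oxygen path, -56.2 kcal/mol, are about the same.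

One comparison remains, from the level used for the geometries: the barrier in electronic energy above the separated molecules at B3LYP-D3(BJ)/def2-SVP in the gas phase on the substituted carbon at carbon path, 9.6 kcal/mol, and that on the substituted carbon at oxygen path, 10.0 kcal/mol, are about the same.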